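Start at the reactant end of the path: `[CH2:2]=[NH+:5][CH2-:3].COc1ccccc1C[C:1]#[CH:6]>>COc1ccccc1C[C:1]1=[CH:6][CH2:2][NH:5][CH2:3]1`. As drawn, from left to right, this step is a 1,3-dipolar cycloaddition of an azomethine ylide to an alkyne.

Reading the left partner: C2 is double-bonded to N5, N5 carries the positive charge and a hydrogen, and N5 is joined by a single bond to C3, a methylene end with the negative charge. That gives three heavy atoms in a row, C2, N5 and C3, and no net charge. The right partner has a triple bond between C1 and C6. C6 is the terminal carbon, with its one hydrogen. C1 carries a methylene link to a benzene ring, and that ring has a methoxy group on the neighbouring ring carbon. At this end C2 and C6 are unbonded, and so are C3 and C1.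

Now the product as drawn. Two bonds form: C2-C6 and C3-C1. These close a five-membered ring of C1, C6, C2, N5 and C3. C2-N5 drops to a single bond. C6-C1 drops to a double bond, so the ring holds one double bond, between C1 and C6. As drawn, N5 is neutral and keeps its hydrogen, and C3 has lost its negative charge. The methylene link, the benzene ring and the methoxy group stay as drawn, attached at C1.

Two conventions for these notes. Unless something else is named, barriers are counted from the complex of the two partners and given in electronic energy, in the gas phase, at B3LYP-D3(BJ)/def2-SVP. Also, by bond order is meant the Wiberg bond order in the IAO basis.

Things to pin down on the walk along the path: where the transition state lies, how high it stands, how far the two forming bonds have come there.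

The distances to watch are C2-C6 and C3-C1: 25% of the way along the stretch of the path in which the bonds change, the electronic energy at B3LYP-D3(BJ)/def2-SVP in the gas phase lies 8.4 kcal/mol above the complex of the two partners; C2-C6 measures 2.58 Å (bond order 0.16), C3-C1 measures 2.56 Å (0.15).

Where does the transition state lie? The transition state is reached at 31% of the stretch of the path in which the bonds change.

How high is that transition state? The calculation gives a barrier that comes to 8.6 kcal/mol in electronic energy above the complex of the two partners at B3LYP-D3(BJ)/def2-SVP in the gas phase. Right beside it stands a barrier that comes to 9.1 kcal/mol in electronic energy above the complex of the two partners at ωB97M-V/def2-TZVP//B3LYP-D3(BJ)/def2-SVP in the gas phase.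

How far have the two forming bonds come at the transition state? At the transition state the two forming bonds stand, on average, at 21% of their change in bond order; under 40% counts as early and over 60% as late, so it is early; the per cent of the stretch measures something else, the place on the way.

The path runs in one stage.

Back to C2-C6 and C3-C1: 97% of the way along the stretch of the path in which the bonds change, the electronic energy at B3LYP-D3(BJ)/def2-SVP in the gas phase lies 59.6 kcal/mol below the complex of the two partners; C2-C6 measures 1.69 Å (bond order 0.94), C3-C1 measures 1.63 Å (0.94).

From the point at 97% of that stretch the energy has 14.0 kcal/mol yet to fall to the minimum at the product end of the path. The step as a whole has a reaction energy of -73.6 kcal/mol in electronic energy between the minima at the two ends of the path at B3LYP-D3(BJ)/def2-SVP in the gas phase.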